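Could you take me through this step, from the drawn structures to the energies?

Gladly. Start with the drawing: `COC(=O)C[C:5]#[N+:2][S-:6].c1cc([CH:8]=[CH2:9])cs1>>COC(=O)C[C:5]1=[N:2][S:6][C@@H:8](c2ccsc2)[CH2:9]1`. On the left, C5 carries a methylene group, and that methylene leads on to the methyl ester group. The chain runs from C5 through N2 to S6, with the formal positive charge on N2 and the formal negative charge on S6. S6 is the end of the chain and carries no other group. In the second molecule, C8 carries the thiophene ring, joined through a ring carbon one atom removed from the ring sulfur. C9 is the methylene end of the alkene.

As drawn, from left to right, this step is a 1,3-dipolar cycloaddition of a nitrile sulfide to an alkene.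

The product, `COC(=O)C[C:5]1=[N:2][S:6][C@@H:8](c2ccsc2)[CH2:9]1`, holds a new ring of five atoms. Reading round it, the atoms run C5, N2, S6, C8, C9 and back to C5. Two bonds form, C5-C9 and S6-C8. C9-C8 drops to a single bond, and C5-N2 is drawn triple on the left side and double on the right side. The thiophene ring stays on C8, and the ester chain stays on C5.

Two matters stay open from the drawing alone: the place of the transition state, and the order in which the two new bonds change. For the numbers that now come, the level is B3LYP-D3(BJ)/def2-SVP in the gas phase and the energies are given in electronic energy, unless something else is named; a barrier is counted from the complex of the two partners. Also, bond orders are Wiberg bond orders in the IAO basis.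

Where does the transition state lie? The transition state comes at 24% of the stretch of the path in which the bonds change. Judged by how far the bond changes have come, the transition state is early. For the climb, the calculation finds a barrier of 12.0 kcal/mol in electronic energy above the complex of the two partners at B3LYP-D3(BJ)/def2-SVP in the gas phase. Right beside it stands a barrier of 16.6 kcal/mol in electronic energy above the complex of the two partners at ωB97M-V/def2-TZVP//B3LYP-D3(BJ)/def2-SVP in the gas phase.

Now look at the pair C5 and C9 and the pair S6 and C8: at 25% of the stretch of the path in which the bonds change the electronic energy at B3LYP-D3(BJ)/def2-SVP in the gas phase is 11.9 kcal/mol above the complex of the two partners, with C5-C9 at 2.17 Å (bond order 0.32), S6-C8 at 2.99 Å (0.19).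

Do the two new bonds change together or one after the other? Along the path S6-C8 lags behind C5-C9. C5-C9 is half changed at 34% of the stretch of the path in which the bonds change, and S6-C8 is half changed at 51% of that stretch.

Turn to S6 and C8 once more, with C5 and C9 beside them: at 76% of the stretch of the path in which the bonds change the electronic energy at B3LYP-D3(BJ)/def2-SVP in the gas phase is 14.4 kcal/mol below the complex of the two partners, with C5-C9 at 1.54 Å (bond order 0.95), S6-C8 at 2.46 Å (0.66).

The point at 76% of that stretch is not the path's end: its energy stands 20.8 kcal/mol above the minimum at the product end of the path. The step as a whole has a reaction energy in electronic energy between the minima at the two ends of the path at B3LYP-D3(BJ)/def2-SVP in the gas phase that comes to -35.2 kcal/mol. This step's reaction energy is better taken from ωB97M-V/def2-TZVP, which on the same geometries gives -44.7 kcal/mol.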